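When `CN=[N+]=[N-]` meets `C#CCC(C)(C)C`, which way round does the ring close?

Let us begin with what the two paths share, and take the structures slowly. Both start from the same pair of molecules: the azide `C[N:6]=[N+:7]=[N-:3]` and the alkyne `CC(C)(C)C[C:4]#[CH:5]`. In the azide, N6 carries the methyl group, N7 stands in the middle of the chain and N3 is the terminal nitrogen. In the alkyne, C4 carries the neopentyl group and C5 carries the hydrogen. On both paths, the three nitrogens and the two alkyne carbons end up in a five-membered ring, and two new bonds form in the same step. N7 takes no new partner on either path.

The fork lies in which carbon goes to which nitrogen. The substituted carbon at terminal nitrogen path is drawn as `C[N:6]=[N+:7]=[N-:3].CC(C)(C)C[C:4]#[CH:5]>>CC(C)(C)C[c:4]1[n:3][n:7][n:6](C)[cH:5]1`. Here N6-C5 forms and N3-C4 forms, giving `Cn1cc(CC(C)(C)C)nn1`, where the methyl-bearing nitrogen and the neopentyl-bearing carbon are separated in the ring. The substituted carbon at substituted nitrogen path is drawn as `C[N:6]=[N+:7]=[N-:3].CC(C)(C)C[C:4]#[CH:5]>>CC(C)(C)C[c:4]1[n:6](C)[n:7][n:3][cH:5]1`. Here N6-C4 forms and N3-C5 forms, giving `Cn1nncc1CC(C)(C)C`, where those two ring atoms are neighbours.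

That leaves three questions open. How far have the new bonds come at each transition state? Does one new bond run ahead of its partner? How high is each barrier?

Take the substituted carbon at terminal nitrogen path. The reacting atoms form a ring of five atoms at the optimised saddle point, which has lengths of 2.17 Å for N6-C5 and 2.21 Å for N3-C4 at the transition state of the substituted carbon at terminal nitrogen path. To follow the progress of these bonds we need a yardstick: the bond orders are of Wiberg's kind, in the IAO basis, at B3LYP-D3(BJ)/def2-SVP. In the calculation, N6-C5 has covered 23% of the way to its product bond order at the transition state of the substituted carbon at terminal nitrogen path, and N3-C4 has covered 21% of the way to its product bond order.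

Now turn to the substituted carbon at substituted nitrogen path, where the pairing of the atoms is swapped. Its saddle point also holds a ring of five atoms, and the computed structure has lengths of 2.23 Å for N6-C4 and 2.13 Å for N3-C5 at the transition state of the substituted carbon at substituted nitrogen path. On this path, N6-C4 has covered 20% of the way to its product bond order, and N3-C5 has covered 24% of the way to its product bond order.

One convention for the energies comes next: unless something else is named, barriers are counted from the separated molecules and given in electronic energy, in the gas phase, at ωB97M-V/def2-TZVP//B3LYP-D3(BJ)/def2-SVP. So, how high are the two barriers? The barrier in electronic energy above the separated molecules at ωB97M-V/def2-TZVP//B3LYP-D3(BJ)/def2-SVP in the gas phase on the substituted carbon at terminal nitrogen path, 20.4 kcal/mol, and that on the substituted carbon at substituted nitrogen path, 20.3 kcal/mol, are about the same. As for the gap between them, the barrier in electronic energy above the separated molecules at ωB97M-V/def2-TZVP//B3LYP-D3(BJ)/def2-SVP in the gas phase of the substituted carbon at substituted nitrogen path and that of the substituted carbon at terminal nitrogen path lie 0.1 kcal/mol apart, which counts as about the same. For the verdict, the substituted carbon at substituted nitrogen path and the substituted carbon at terminal nitrogen path lie too close to name a winner.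

What, then, sets the two transition states apart? Look at the forming bonds on each path in turn. N6-C5 at the transition state of the substituted carbon at terminal nitrogen path, 2.17 Å, is shorter than N3-C4, 2.21 Å. Measured by progress, at the transition state of the substituted carbon at terminal nitrogen path, N6-C5 and N3-C4 are about equally far along. On the other path, N6-C4 at the transition state of the substituted carbon at substituted nitrogen path, 2.23 Å, is longer than N3-C5, 2.13 Å. Its progress reads alike: at the transition state of the substituted carbon at substituted nitrogen path, N3-C5 and N6-C4 are about equally far along.

Where do these saddle points stand on the way from the starting pair to the ring? The transition state is early in both paths.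

And the two ring products? For them, the reaction energy in electronic energy between the separate, relaxed molecules of the two sides at ωB97M-V/def2-TZVP//B3LYP-D3(BJ)/def2-SVP in the gas phase on the substituted carbon at terminal nitrogen path, -74.6 kcal/mol, and that on the substituted carbon at substituted nitrogen path, -74.7 kcal/mol, are about the same.

One further comparison remains, from the method used for the geometries: the barrier in electronic energy above the separated molecules at B3LYP-D3(BJ)/def2-SVP in the gas phase on the substituted carbon at terminal nitrogen path, 14.9 kcal/mol, and that on the substituted carbon at substituted nitrogen path, 14.6 kcal/mol, are about the same.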